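Look at the drawing, and at what stands on the reacting atoms: `CC[N+:1](=[CH2:5])[O-:3].CC(=O)[N:2]=[C:9]=O>>CC[N:1]1[CH2:5][N:2](C(C)=O)[C:9](=O)[O:3]1`. In the left-hand partner, N1 carries an ethyl group and a formal positive charge, and it is joined to O3, which carries a formal negative charge, and to the methylene end C5. In the other partner, N2 carries an acetyl group, and C9 stands between N2 and a carbonyl oxygen. What has to change? Two bonds form, C5-N2 and O3-C9, so a ring of five atoms closes through N1, C5, N2, C9 and O3. C5-N1 drops to a single bond, and N2-C9 drops to a single bond.

The step drawn here, read from left to right, is a 1,3-dipolar cycloaddition of a nitrone to an isocyanate.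

How high is the pass on the way to that ring? And when someone quotes you "the barrier", which number do they mean?

Before any number, you need a convention: unless the sentence names something else, read every energy as electronic energy at ωB97M-V/def2-TZVP on geometries from B3LYP-D3(BJ)/def2-SVP in the gas phase and every barrier as measured from the separated molecules. On that footing the calculation gives a barrier of 5.4 kcal/mol at ωB97M-V/def2-TZVP//B3LYP-D3(BJ)/def2-SVP in the gas phase, in electronic energy, above the separated molecules.

Now hold the saddle point and the level still, and change only the kind of energy. What happens with zero-point energy? You read a barrier of 6.9 kcal/mol at ωB97M-V/def2-TZVP//B3LYP-D3(BJ)/def2-SVP in the gas phase, in electronic energy with zero-point energy, above the separated molecules. And enthalpy? There you find a barrier of 6.2 kcal/mol at ωB97M-V/def2-TZVP//B3LYP-D3(BJ)/def2-SVP in the gas phase, in enthalpy, above the separated molecules.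

The free energy of activation is the gap in Gibbs free energy between the saddle point and the starting state, the quantity that transition state theory relates to a rate constant. What does it come to for this step? The harmonic treatment places it at a barrier of 19.4 kcal/mol at ωB97M-V/def2-TZVP//B3LYP-D3(BJ)/def2-SVP in the gas phase, in free energy (harmonic, 1 atm), above the separated molecules. Treat the low modes after Grimme, and you have a barrier of 20.3 kcal/mol at ωB97M-V/def2-TZVP//B3LYP-D3(BJ)/def2-SVP in the gas phase, in free energy (low modes after Grimme, 1 atm), above the separated molecules. Next, take the other standard state. The harmonic treatment then stands at a barrier of 17.5 kcal/mol at ωB97M-V/def2-TZVP//B3LYP-D3(BJ)/def2-SVP in the gas phase, in free energy (harmonic, 1 M), above the separated molecules. With the low modes after Grimme, the calculation has a barrier of 18.4 kcal/mol at ωB97M-V/def2-TZVP//B3LYP-D3(BJ)/def2-SVP in the gas phase, in free energy (low modes after Grimme, 1 M), above the separated molecules.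

Now go back to the bare electronic energy, keep the geometries, and change the level. What does each level give? On the geometries optimised at B3LYP-D3(BJ)/def2-SVP, the saddle point's and those of the minima on both sides, the barrier in electronic energy above the separated molecules in the gas phase comes to 4.6 kcal/mol at B3LYP-D3(BJ)/def2-SVP, 10.6 kcal/mol at B3LYP/6-31G(d), 4.2 kcal/mol at B3LYP-D3(BJ)/6-31G(d), 8.9 kcal/mol at ωB97X-D/def2-TZVP and 5.4 kcal/mol at ωB97M-V/def2-TZVP. Take each one against the level of the geometries. In electronic energy in the gas phase, the change from B3LYP-D3(BJ)/def2-SVP to B3LYP/6-31G(d)//B3LYP-D3(BJ)/def2-SVP raises the barrier, counted from the separated molecules, by 6.0 kcal/mol. In electronic energy in the gas phase, the change from B3LYP-D3(BJ)/def2-SVP to B3LYP-D3(BJ)/6-31G(d)//B3LYP-D3(BJ)/def2-SVP moves the barrier, counted from the separated molecules, by 0.4 kcal/mol: the two values count as about the same. In electronic energy in the gas phase, the change from B3LYP-D3(BJ)/def2-SVP to ωB97X-D/def2-TZVP//B3LYP-D3(BJ)/def2-SVP raises the barrier, counted from the separated molecules, by 4.3 kcal/mol.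

Where does the step lead, once the ring has closed? The step has a reaction energy of -28.9 kcal/mol at B3LYP-D3(BJ)/def2-SVP in the gas phase, in electronic energy, between the minima at the two ends of the path. It shows a reaction energy of -34.1 kcal/mol at ωB97M-V/def2-TZVP//B3LYP-D3(BJ)/def2-SVP in the gas phase, in electronic energy, between the minima at the two ends of the path.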